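`C=[CH:8][O:6][CH2:4][O:2]C(C)(C)O`

Student: What has to happen for formaldehyde to come out of this acetal, and how far does the barrier differ from one level of theory to another?

Tutor: Begin with the bonds. C8-O2 forms, while C8-O6 breaks and C4-O2 breaks. In the same step C4-O6 rises to a double bond. You can read all of this from the labelled reaction `C=[CH:8][O:6][CH2:4][O:2]C(C)(C)O>>C=[CH:8][O:2]C(C)(C)O.[O:6]=[CH2:4]`. In the reactant `C=[CH:8][O:6][CH2:4][O:2]C(C)(C)O` the vinyl carbon C8 is bonded to O6, O6 to the methylene carbon C4, and C4 to O2, which carries the carbon with two methyl groups and a hydroxyl group. The vinyl group passes from O6 to O2, giving `C=[CH:8][O:2]C(C)(C)O`, and the O6 and C4 unit leaves as `[O:6]=[CH2:4]`. At the saddle point the reacting atoms C8, O6, C4 and O2 form a ring of four atoms.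

The saddle point and the minima on both sides of it were optimised at B3LYP-D3(BJ)/def2-SVP in the gas phase; every other level is a single point on those structures. Two questions are open. What does the dispersion term do to the barrier? And what does the change to the other level do to it?

One convention before any energy: what follows is electronic energy at B3LYP-D3(BJ)/def2-SVP in the gas phase wherever nothing else is named, with each barrier counted from the minimum at the reactant end of the path.

On the dispersion term: at B3LYP-D3(BJ)/def2-SVP, in electronic energy, the D3(BJ) dispersion term lowers the barrier, counted from the minimum at the reactant end of the path, by 1.5 kcal/mol.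

On the change of level: going from B3LYP-D3(BJ)/def2-SVP to ωB97M-V/def2-TZVP//B3LYP-D3(BJ)/def2-SVP, in electronic energy in the gas phase, moves the barrier, counted from the minimum at the reactant end of the path, by 0.3 kcal/mol, which counts as about the same.

How high, then, is the barrier itself at each level? For this expulsion of formaldehyde, the barrier in electronic energy above the minimum at the reactant end of the path in the gas phase, always with the saddle point and the minima on both sides as optimised at B3LYP-D3(BJ)/def2-SVP, comes to 71.1 kcal/mol at B3LYP-D3(BJ)/def2-SVP, 72.6 kcal/mol at B3LYP/def2-SVP and 70.8 kcal/mol at ωB97M-V/def2-TZVP.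

What does the step cost between its two ends? The calculation finds a reaction energy in electronic energy between the minima at the two ends of the path at B3LYP-D3(BJ)/def2-SVP in the gas phase that comes to 14.0 kcal/mol.

Leaving out the dispersion term gives a reaction energy in electronic energy between the minima at the two ends of the path at B3LYP/def2-SVP//B3LYP-D3(BJ)/def2-SVP in the gas phase that comes to 13.2 kcal/mol.

The remaining single point yields a reaction energy in electronic energy between the minima at the two ends of the path at ωB97M-V/def2-TZVP//B3LYP-D3(BJ)/def2-SVP in the gas phase that comes to 14.6 kcal/mol.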